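Let us put the two molecules on the board and look at what sits on each reacting atom. We draw the tert-butyl member as our example, `Br[C:8]#[N+:6][O-:3].CC(C)(C)/[CH:9]=[CH:5]/[N+](=O)[O-]>>CC(C)(C)[C@H:9]1[O:3][N:6]=[C:8](Br)[C@@H:5]1[N+](=O)[O-]`. In `Br[C:8]#[N+:6][O-:3]` the chain runs from O3 through N6 to C8, and C8 carries the bromine. In `CC(C)(C)/[CH:9]=[CH:5]/[N+](=O)[O-]` the double bond joins C5 to C9. C5 carries the nitro group and a hydrogen, and C9 carries a hydrogen and the group that varies. These labels stay the same in all five members, and the bromine and the nitro group stay too.

The bond changes are shared as well. C8-C5 forms and O3-C9 forms. C5-C9 drops to a single bond, and N6-C8 drops from a triple to a double bond. The reacting atoms O3, N6, C8, C5 and C9 make a ring of five atoms at the transition state. In the product the bromine stands on C8, the nitro group on C5 and the varied group on C9.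

So the differences all sit directly on C9, the carbon that takes the new bond to O3. Four of the groups reach C9 through carbon. In the ethyl group that carbon is a methylene, in the isopropyl group it bears two methyl groups, and in the tert-butyl group it bears three. In the cyclopropyl group it belongs to a three-membered ring. The methoxy group reaches C9 through oxygen. We therefore have a carbon-linked family graded by branching, a ring beside it, and one oxygen-linked member.

What might one make of this from the drawings alone? The forecaster reasoned that two things would matter: how much the group would get in the way of O3 coming in, and how much it would donate into the alkene. The forecaster reasoned that ethyl would be the smallest and only weakly donating, and that its barrier would be the lowest. Isopropyl should come next, with one more branch at the carbon beside C9. The forecaster argued that cyclopropyl would sit just above isopropyl, with its bent bonds donating into the double bond and making C9 less electrophilic. The tert-butyl member was expected to sit above that, with a quaternary carbon against the forming carbon-oxygen bond. Methoxy would be small, but its oxygen lone pair should conjugate through to the nitro group and strongly deactivate C9. The forecaster judged that this electronic penalty would outweigh the cost of the tert-butyl group, and that methoxy would have the highest barrier of the five.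

Before we read any barrier, energies are given in electronic energy at ωB97M-V/def2-TZVP//B3LYP-D3(BJ)/def2-SVP in the gas phase, unless something else is named, and a barrier is counted from the separated molecules. The blind forecast that the barriers would rise in the order the ethyl member, the isopropyl member, the cyclopropyl member, the tert-butyl member and the methoxy member stays open: the calculation does not settle it: in rising order of the barrier in electronic energy above the separated molecules at ωB97M-V/def2-TZVP//B3LYP-D3(BJ)/def2-SVP in the gas phase: the tert-butyl member, 8.8 kcal/mol, and the ethyl member, 9.2 kcal/mol, and the isopropyl member, 9.3 kcal/mol, and the methoxy member, 9.6 kcal/mol, and the cyclopropyl member, 9.8 kcal/mol, about the same. The calculation leaves a range of 1.0 kcal/mol between the lowest and the highest value of the barrier in electronic energy above the separated molecules at ωB97M-V/def2-TZVP//B3LYP-D3(BJ)/def2-SVP in the gas phase in the series.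

What else changes from member to member along with the barrier? We start with the whole step, from the two molecules to the ring. For this step the calculation gives a reaction energy of -55.5 kcal/mol in electronic energy between the separate, relaxed molecules of the two sides at ωB97M-V/def2-TZVP//B3LYP-D3(BJ)/def2-SVP in the gas phase for the tert-butyl member. Computed next to it is a reaction energy of -55.0 kcal/mol in electronic energy between the separate, relaxed molecules of the two sides at ωB97M-V/def2-TZVP//B3LYP-D3(BJ)/def2-SVP in the gas phase for the isopropyl member. Then we write down a reaction energy of -54.2 kcal/mol in electronic energy between the separate, relaxed molecules of the two sides at ωB97M-V/def2-TZVP//B3LYP-D3(BJ)/def2-SVP in the gas phase for the ethyl member. The same calculation supplies a reaction energy of -52.5 kcal/mol in electronic energy between the separate, relaxed molecules of the two sides at ωB97M-V/def2-TZVP//B3LYP-D3(BJ)/def2-SVP in the gas phase for the cyclopropyl member. It supplies as well a reaction energy of -53.7 kcal/mol in electronic energy between the separate, relaxed molecules of the two sides at ωB97M-V/def2-TZVP//B3LYP-D3(BJ)/def2-SVP in the gas phase for the methoxy member.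

Then we look at C8-C5 and O3-C9 at the transition state, and by bond order is meant the Wiberg bond order in the IAO basis, at B3LYP-D3(BJ)/def2-SVP. The transition state is early in all five members. How evenly do the two bonds change? In rising order of the synchronicity at the transition state: the methoxy member, 0.86; the cyclopropyl member, 0.94, and the ethyl member, 0.99, and the isopropyl member, 0.99, and the tert-butyl member, 0.99, about the same.

Now we go through the carbon-linked groups one at a time. On the board we note that at the transition state of the tert-butyl member, C8-C5 and O3-C9 are about equally far along, and that at the transition state of the isopropyl member, C8-C5 and O3-C9 are about equally far along. O3-C9 and C8-C5 are about equally far along at the transition state of the ethyl member. C8-C5 and O3-C9 are about equally far along at the transition state of the cyclopropyl member. Bond by bond, C8-C5 has covered 27% of the way to its product bond order at the transition state of the cyclopropyl member, and O3-C9 has covered 24% of the way to its product bond order.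

We turn to the group linked through oxygen. C8-C5 has covered 27% of the way to its product bond order at the transition state of the methoxy member, and O3-C9 has covered 20% of the way to its product bond order. On average the two forming bonds stand at 23% of their change in bond order.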